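`CC[B:6](CC)[CH2:8][C:4](c1cccnc1)=[O:9]`

In the reactant, boron B6 carries two ethyl groups and is bound to the methylene carbon C8. C8 is joined to the carbonyl carbon C4, which bears O9 and a pyridine ring. The step as drawn is `CC[B:6](CC)[CH2:8][C:4](c1cccnc1)=[O:9]>>CC[B:6](CC)[O:9][C:4](c1cccnc1)=[CH2:8]`. The step drawn here, read from left to right, is a 1,3-shift of boron from carbon to oxygen in an alpha-boryl ketone. Reading the two sides against each other, the B6-O9 bond forms and the B6-C8 bond breaks. C8-C4 rises to a double bond and C4-O9 drops to a single bond. The two ethyl groups and the pyridine ring stay where they are.

From these structures alone, the forecaster reasoned that a boron-oxygen bond would be far stronger than a boron-carbon bond. It reasoned that the new carbon-carbon pi bond would compensate for the carbonyl pi bond lost. It expected the pyridine ring to conjugate with the new double bond. The forecaster concluded that the product would lie below the reactant. For the path itself, the forecaster pictured a cyclic shift in which the empty p orbital on boron would take up electron density from the oxygen lone pair. It reasoned that the methylene carbon C8 would have to detach partly while oxygen coordinated. It thought the two ethyl groups would temper the Lewis acidity of B6. The forecaster expected these costs to appear in the barrier.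

The level is ωB97M-V/def2-TZVP//B3LYP-D3(BJ)/def2-SVP in the gas phase, the energies are given in electronic energy and a barrier is counted from the reactant at its lowest located minimum, unless something else is named. The calculation places the saddle point of the shift at a barrier of 8.1 kcal/mol in electronic energy above the reactant at its lowest located minimum at ωB97M-V/def2-TZVP//B3LYP-D3(BJ)/def2-SVP in the gas phase. The blind forecast of 15.0 kcal/mol for the barrier in electronic energy above the reactant at its lowest located minimum at ωB97M-V/def2-TZVP//B3LYP-D3(BJ)/def2-SVP in the gas phase proved 6.9 kcal/mol too high.

The same saddle point can be quoted in other kinds of energy. With the zero-point term included, the step has a barrier of 8.0 kcal/mol in electronic energy with zero-point energy above the reactant at its lowest located minimum at ωB97M-V/def2-TZVP//B3LYP-D3(BJ)/def2-SVP in the gas phase. Going from electronic energy to electronic energy with zero-point energy at B3LYP-D3(BJ)/def2-SVP in the gas phase moves the barrier, counted from the reactant at its lowest located minimum, by 0.1 kcal/mol: the two values count as about the same. The next kind gives a barrier of 7.3 kcal/mol in enthalpy above the reactant at its lowest located minimum at ωB97M-V/def2-TZVP//B3LYP-D3(BJ)/def2-SVP in the gas phase. Going from electronic energy to enthalpy at B3LYP-D3(BJ)/def2-SVP in the gas phase moves the barrier, counted from the reactant at its lowest located minimum, by 0.8 kcal/mol: the two values count as about the same.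

The free energy of activation is the difference in free energy between the transition state and the reactant, the quantity that enters the rate of a step in transition-state theory. The harmonic treatment yields a barrier of 10.1 kcal/mol in free energy (harmonic, 1 atm) above the reactant at its lowest located minimum at ωB97M-V/def2-TZVP//B3LYP-D3(BJ)/def2-SVP in the gas phase. Going from electronic energy to free energy (harmonic, 1 atm) at B3LYP-D3(BJ)/def2-SVP in the gas phase raises the barrier, counted from the reactant at its lowest located minimum, by 2.0 kcal/mol. The treatment of the low modes yields a barrier of 9.1 kcal/mol in free energy (low modes after Grimme, 1 atm) above the reactant at its lowest located minimum at ωB97M-V/def2-TZVP//B3LYP-D3(BJ)/def2-SVP in the gas phase. Going from electronic energy to free energy (low modes after Grimme, 1 atm) at B3LYP-D3(BJ)/def2-SVP in the gas phase moves the barrier, counted from the reactant at its lowest located minimum, by 1.0 kcal/mol: the two values count as about the same. The molar standard state, taken with harmonic modes, gives a barrier of 10.1 kcal/mol in free energy (harmonic, 1 M) above the reactant at its lowest located minimum at ωB97M-V/def2-TZVP//B3LYP-D3(BJ)/def2-SVP in the gas phase. With the low modes treated as before, that standard state gives a barrier of 9.1 kcal/mol in free energy (low modes after Grimme, 1 M) above the reactant at its lowest located minimum at ωB97M-V/def2-TZVP//B3LYP-D3(BJ)/def2-SVP in the gas phase.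

The shift leads on to the boron enolate side of the drawing. The path has a reaction energy of -16.2 kcal/mol in electronic energy between the minima at the two ends of the path at ωB97M-V/def2-TZVP//B3LYP-D3(BJ)/def2-SVP in the gas phase. The geometry method has a reaction energy of -17.5 kcal/mol in electronic energy between the minima at the two ends of the path at B3LYP-D3(BJ)/def2-SVP in the gas phase. The step shows a reaction energy of -15.2 kcal/mol in electronic energy between the reactant and the product, each at its lowest located minimum at ωB97M-V/def2-TZVP//B3LYP-D3(BJ)/def2-SVP in the gas phase. The blind forecast of -21.0 kcal/mol for the reaction energy in electronic energy between the reactant and the product, each at its lowest located minimum at ωB97M-V/def2-TZVP//B3LYP-D3(BJ)/def2-SVP in the gas phase proved 5.8 kcal/mol too low.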